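Acetyl groups sit on two of the reacting atoms in `CC(=O)[CH:7]=[N+:4]=[N-:2].CC(=O)[C:3]#[CH:6]>>CC(=O)[C@H:7]1[N:4]=[N:2][CH:6]=[C:3]1C(C)=O`: one on C7 of the diazo compound and one on C3 of the alkyne. The step drawn here, read from left to right, is a 1,3-dipolar cycloaddition of a diazo compound to an alkyne. The diazo compound, `CC(=O)[CH:7]=[N+:4]=[N-:2]`, is built on a chain of C7, N4 and N2. Its C7 carries the acetyl group and one hydrogen and is doubly bonded to N4, which bears a formal positive charge; N4 is doubly bonded to the end nitrogen N2, which bears a formal negative charge. The alkyne, `[CH:6]#[C:3]C(C)=O`, has a carbon-carbon triple bond between C3, which holds the second acetyl group, and C6, which holds a hydrogen. The product, `CC(=O)[C:3]1=[CH:6][N:2]=[N:4][C@@H:7]1C(C)=O`, is a five-membered ring of C7, N4, N2, C6 and C3, with no formal charge on either nitrogen. Two bonds are new on the product side: C7-C3 joins the two acetyl-bearing carbons, and N2-C6 joins the end nitrogen to the hydrogen-bearing alkyne carbon. C7-N4 drops to a single bond, and C3-C6, a triple bond in the alkyne, is a double bond in the ring. In the product C7 holds hydrogen, acetyl, N4 and C3, and it is drawn as a stereocentre of one configuration. By reaction energy is meant the difference between the separate, relaxed molecules of the two sides; all energies are electronic energies in the gas phase; both levels are run on one set of geometries, from B3LYP-D3(BJ)/def2-SVP. This step's reaction energy reads -49.2 kcal/mol at B3LYP-D3(BJ)/def2-SVP and -42.7 kcal/mol at B3LYP-D3(BJ)/def2-TZVP: a shift of +6.5 kcal/mol. Within the class, over 479 counted steps, the shift has a median of +5.4 kcal/mol, eight of ten from +4.5 kcal/mol to +7.5 kcal/mol; among those counted, this step lies inside that span. For a further step in this class, the reaction energy at B3LYP-D3(BJ)/def2-TZVP is estimated as the one at B3LYP-D3(BJ)/def2-SVP plus 5.4 kcal/mol, with a margin of 2.1 kcal/mol (how far the span above reaches from its median); what the margin covers is the shift's spread among the counted steps, not the error of either level. On this step: -49.2 kcal/mol plus 5.4 kcal/mol gives -43.8 kcal/mol, where B3LYP-D3(BJ)/def2-TZVP gives -42.7 kcal/mol; 1.1 kcal/mol apart, inside the margin.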